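In `[CH3:6][OH:3].C/[N:8]=[CH:9]/CCC#N>>[CH2:6]=[O:3].C[NH:8][CH2:9]CCC#N`, C6 carries the hydroxyl group with O3 and H3, and H6 sits on the same carbon. On the other side, N8 bears a methyl group and is drawn double-bonded to C9, while C9 bears a chain of two methylene groups that ends in a cyano group. That cyano group is drawn unchanged in the product. The step drawn here, read from left to right, is an uncatalysed transfer of two hydrogens from an alcohol to an imine. The two hydrogens come from neighbouring atoms, O3 and C6, and they go to neighbouring atoms, N8 and C9. O3-H3 and H6-C6 break, while H3-N8 and H6-C9 form. C6-O3 rises to a double bond, and C9-N8 drops to a single bond.

How high is the barrier of this step? From which starting point is it counted, and how far does the number move with that starting point, with the level of theory and with the medium? As a convention for what follows, barriers are counted from the separated molecules; unless something else is named they are given in electronic energy, in the gas phase, at ωB97M-V/def2-TZVP//B3LYP-D3(BJ)/def2-SVP. The saddle point of this step lies at a barrier of 30.8 kcal/mol in electronic energy above the separated molecules at ωB97M-V/def2-TZVP//B3LYP-D3(BJ)/def2-SVP in the gas phase. The two partners also form a complex, and that minimum offers a second starting point. The same saddle point then carries a barrier of 38.4 kcal/mol in electronic energy above the complex of the two partners at ωB97M-V/def2-TZVP//B3LYP-D3(BJ)/def2-SVP in the gas phase. How far apart do the two zeros lie at the level of the geometries? Counted from the complex of the two partners the barrier in electronic energy at B3LYP-D3(BJ)/def2-SVP in the gas phase is 12.3 kcal/mol higher than counted from the separated molecules. Keep basis-set superposition in mind: with a double-zeta basis, partners that sit close use each other's basis functions, so the complex and the saddle point both come out a few kcal/mol too low relative to the separated molecules.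

What becomes of the barrier when the structures stay in place and the level of theory changes? Keeping the structures of the saddle point and of the minima on both sides as B3LYP-D3(BJ)/def2-SVP gave them, the barrier in electronic energy above the separated molecules in the gas phase is 20.8 kcal/mol at B3LYP-D3(BJ)/def2-SVP, 22.6 kcal/mol at B3LYP-D3(BJ)/6-31G(d), 25.5 kcal/mol at B3LYP-D3(BJ)/def2-TZVP, 28.4 kcal/mol at M06-2X/6-31G(d) and 30.8 kcal/mol at ωB97M-V/def2-TZVP. Each of these levels can also be set against the level of the geometries. Taking the small basis set of the same functional, in electronic energy in the gas phase, the change from B3LYP-D3(BJ)/def2-SVP to B3LYP-D3(BJ)/6-31G(d)//B3LYP-D3(BJ)/def2-SVP raises the barrier, counted from the separated molecules, by 1.8 kcal/mol. With the triple-zeta basis set, in electronic energy in the gas phase, the change from B3LYP-D3(BJ)/def2-SVP to B3LYP-D3(BJ)/def2-TZVP//B3LYP-D3(BJ)/def2-SVP raises the barrier, counted from the separated molecules, by 4.7 kcal/mol. For the other functional, in electronic energy in the gas phase, the change from B3LYP-D3(BJ)/def2-SVP to M06-2X/6-31G(d)//B3LYP-D3(BJ)/def2-SVP raises the barrier, counted from the separated molecules, by 7.6 kcal/mol.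

The continuum solvent models come last. What do they do to the barrier? For the polar nitrile solvent, going from the gas phase to a conductor-like polarizable continuum model of acetonitrile at B3LYP-D3(BJ)/def2-SVP, in electronic energy, raises the barrier, counted from the separated molecules, by 1.3 kcal/mol. The second model of that solvent gives a further figure: going from the gas phase to the SMD (solvation model based on density) continuum model of acetonitrile at B3LYP-D3(BJ)/def2-SVP, in electronic energy, moves the barrier, counted from the separated molecules, by 0.7 kcal/mol, which counts as about the same. For the hydrocarbon solvent, going from the gas phase to a conductor-like polarizable continuum model of toluene at B3LYP-D3(BJ)/def2-SVP, in electronic energy, moves the barrier, counted from the separated molecules, by 0.8 kcal/mol, which counts as about the same. Its second model completes the set: going from the gas phase to the SMD (solvation model based on density) continuum model of toluene at B3LYP-D3(BJ)/def2-SVP, in electronic energy, moves the barrier, counted from the separated molecules, by 0.4 kcal/mol, which counts as about the same.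

Where does the step lead? The step has a reaction energy of 5.8 kcal/mol in electronic energy between the minima at the two ends of the path at ωB97M-V/def2-TZVP//B3LYP-D3(BJ)/def2-SVP in the gas phase. The path shows a reaction energy of 6.9 kcal/mol in electronic energy between the minima at the two ends of the path at B3LYP-D3(BJ)/def2-SVP in the gas phase.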